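The bonds to be made in `COC(=O)[N-:2]/[N+:1](C)=[N:9]/C.C1C[CH:5]=[CH:7]O1>>COC(=O)[N:2]1[N:1](C)[N:9](C)[C@@H:7]2OCC[C@H:5]12` are N9-C7 and N2-C5, and the drawing has none that breaks outright. As drawn, from left to right, this step is a 1,3-dipolar cycloaddition of an azimine to an alkene.

The dipole `C/[N:9]=[N+:1](\C)[N-:2]C(=O)OC` is an open chain of three nitrogen atoms with N1 in the middle. N1 carries a methyl group and the formal positive charge, and it is double-bonded to N9, which carries a methyl group of its own. N2, the other end of the chain, carries the formal negative charge and a methoxycarbonyl group. The alkene `[CH:5]1=[CH:7]OCC1` is a cyclic enol ether, a ring of five atoms that holds one oxygen and the double bond C7-C5. C7 is bonded to the ring oxygen, and C5 to a methylene group of the ring. N9 thus becomes attached to the carbon that bears oxygen, and N2 to C5. N9-N1 drops to a single bond, and C7-C5 drops to a single bond. The product `COC(=O)[N:2]1[C@H:5]2CCO[C@H:7]2[N:9](C)[N:1]1C` has no formal charges on N1 and N2, and its new ring of five atoms, N2, N1, N9, C7 and C5, shares C7-C5 with the oxygen ring.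

Every structure stays as optimised in the gas phase; a solvent model changes the energy alone; all barriers rest on electronic energies from B3LYP-D3(BJ)/def2-SVP; every barrier is taken from the separated molecules. This step's barrier is 8.2 kcal/mol in a conductor-like polarizable continuum model of acetonitrile and 7.6 kcal/mol in the SMD (solvation model based on density) continuum model of acetonitrile, and the shift is -0.6 kcal/mol. Across the 224 steps counted in this class, a median shift of -0.7 kcal/mol is found, and a span of -1.2 kcal/mol to -0.3 kcal/mol for eight of ten; this step, itself counted, lies within that span. Turning to a further step of this class, the barrier in the conductor-like model of acetonitrile less 0.7 kcal/mol serves as the estimate of the one in the SMD model of acetonitrile; the margin that goes with the estimate is 0.5 kcal/mol, the span's greatest distance from the median; the margin speaks of the shift alone and leaves open whether either model is right; with 0.5 kcal/mol of margin on 0.7 kcal/mol, eight cases of ten share the sign of the shift, while its size runs from -1.2 kcal/mol to -0.3 kcal/mol. Carried out on this step, the rule gives 8.2 kcal/mol less 0.7 kcal/mol, that is 7.5 kcal/mol; computed in the SMD model of acetonitrile, the barrier is 7.6 kcal/mol; the gap, 0.1 kcal/mol, lies inside the margin; without the 0.7 kcal/mol of the rule the gap is 0.6 kcal/mol. On the same geometries the more reliable ωB97M-V/def2-TZVP puts this step's gas-phase barrier 8.1 kcal/mol higher than B3LYP-D3(BJ)/def2-SVP does.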